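In `[H]/N=[C:5](/C)[C:4](C)(C=O)[CH:3]=[CH2:1]>>[H]/N=[C:5](/C)[CH2:1]/[CH:3]=[C:4](\C)C=O` the bond to be made is C1-C5 and the bond to be broken is C5-C4. Steps of two public data sets, computed anew, with the same pattern of forming, breaking and order-changing bonds between the same elements make up its class. The reactant, `[H]/N=[C:5](/C)[C:4](C)([CH:3]=[CH2:1])C=O`, is an open chain built round one quaternary carbon, C4. That carbon has four carbon neighbours: a methyl group, a formyl group, the vinyl group through C3, and the imine carbon C5. The vinyl group consists of C3, which carries one hydrogen, double-bonded to its terminal methylene, C1, which carries two. C5 carries a methyl group and a double bond to a nitrogen bearing one hydrogen, and its remaining bond goes to C4. An imine, an alkene and an aldehyde therefore all hang on the one carbon. Of these three, the aldehyde has no atom among the reacting ones, and the imine enters through its carbon alone. C5 parts from C4 and attaches to the terminal carbon of the vinyl group, taking its methyl group and its nitrogen with it. In the same step C4-C3 rises to a double bond and C1-C3 drops to a single bond. No hydrogen changes its carbon: C1 keeps its two and C3 its one. At the saddle point the reacting atoms C1, C3, C4 and C5 form a ring of four atoms. The product, `[H]/N=[C:5](/C)[CH2:1]/[CH:3]=[C:4](\C)C=O`, is an isomer of the reactant and again an open chain. New in it are the methylene C1 standing between C5 and C3, and an alkene carbon C4 that bears the methyl and formyl groups. Barriers from the minimum at the reactant end of the path, in electronic energy, in the gas phase, on geometries optimised at B3LYP-D3(BJ)/def2-SVP. From M06-2X/def2-TZVP to ωB97M-V/def2-TZVP this step's barrier goes from 61.0 kcal/mol to 63.8 kcal/mol: by +2.8 kcal/mol. Over 808 steps of the class, computed alike, that change has a median of +0.4 kcal/mol; its middle eight tenths run from -1.1 kcal/mol to +2.2 kcal/mol: this step lies over the upper end of that span. A small median move, +0.4 kcal/mol: what counts on a next step of this class computed alike is the allowance, 1.8 kcal/mol around the barrier at M06-2X/def2-TZVP with the median added: it held in eight of ten or more of these steps. On this step itself 61.0 kcal/mol with the median added gives 61.4 kcal/mol, 2.4 kcal/mol from the 63.8 kcal/mol at ωB97M-V/def2-TZVP: outside that allowance; with nothing added the two barriers lie 2.8 kcal/mol apart; this step is itself among the 808 steps counted.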